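In `C/[N+:5]([CH2-:3])=[CH:9]/c1ccccc1.CC(=O)[C:7]#[CH:8]>>CC(=O)[C:7]1=[CH:8][CH2:3][N:5](C)[C@H:9]1c1ccccc1` two bonds have to be made, C9-C7 and C3-C8, and none is drawn as broken outright. As drawn, from left to right, this step is a 1,3-dipolar cycloaddition of an azomethine ylide to an alkyne. The azomethine ylide `[CH2-:3]/[N+:5](C)=[CH:9]\c1ccccc1` is a chain of three heavy atoms, C3, N5 and C9. C3 is a methylene end with the formal negative charge. N5 carries the formal positive charge and a methyl group, and it is joined to C3 by a single bond and to C9 by a double bond. C9 bears one hydrogen and a phenyl group. The alkyne `[CH:8]#[C:7]C(C)=O` has its triple bond between C7 and C8. C7 bears an acetyl group, whose carbonyl carbon stands directly on it, and C8 bears one hydrogen. Each end of the three-atom chain meets one alkyne carbon: C9 is joined to C7, the carbon with the acetyl group, and C3 to C8, the carbon with the hydrogen. In the same step C9-N5 drops to a single bond and C7-C8 drops to a double bond. C3-N5 is drawn as a single bond on both sides of the arrow. The formal charges on C3 and N5 are absent from the drawn product `CC(=O)[C:7]1=[CH:8][CH2:3][N:5](C)[C@H:9]1c1ccccc1`. What is new in it is a five-membered ring of N5, C3, C8, C7 and C9, closed by the two new bonds, with the double bond between C7 and C8 inside it. N5 is now a neutral nitrogen bearing its methyl group, C3 a ring methylene, C9 a stereocentre bearing hydrogen and phenyl, C7 the acetyl group and C8 its hydrogen. Both barriers are electronic energies in the gas phase, counted from the complex of the two partners, on geometries from B3LYP-D3(BJ)/def2-SVP. The two molecules first bind to a complex that lies 13.2 kcal/mol below them at B3LYP-D3(BJ)/def2-SVP; the saddle point lies above that complex and 11.5 kcal/mol below the separated molecules: hence the barriers here count from the complex. The depth of the complex is no sharp number here: in a double-zeta basis close partners borrow each other's basis functions, and that lowers both the complex and the transition state by a few kcal/mol against the separated molecules. The barrier of this step: 1.7 kcal/mol at B3LYP-D3(BJ)/def2-SVP; 2.1 kcal/mol at B3LYP-D3(BJ)/def2-TZVP; the move, +0.4 kcal/mol. Among the 137 steps of its class computed alike the median move is +0.9 kcal/mol; between +0.2 kcal/mol and +1.4 kcal/mol lie eight of ten: this step lies inside that span. A next step of this class computed alike: its barrier at B3LYP-D3(BJ)/def2-SVP plus the class's median, give or take 0.7 kcal/mol, is what to expect at B3LYP-D3(BJ)/def2-TZVP: it held in eight of ten or more of these steps. For this step too the sum came within the allowance: 2.6 kcal/mol, 0.5 kcal/mol from its barrier at B3LYP-D3(BJ)/def2-TZVP; without the median added the miss is 0.4 kcal/mol; this step is one of the 137 steps counted.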